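`C[C@:9]1([CH:1]=O)[CH:5]=[CH:6][CH:7]=[C:2]1c1ccc(Cl)cc1`

C1-C2 has to form and C1-C9 has to break in the reaction `C[C@:9]1([CH:1]=O)[CH:5]=[CH:6][CH:7]=[C:2]1c1ccc(Cl)cc1>>C[C:9]1=[CH:5][CH:6]=[CH:7][C@@:2]1(c1ccc(Cl)cc1)[CH:1]=O`. The step drawn here, read from left to right, is a [1,5]-sigmatropic shift of an acyl group around a cyclopentadiene ring.

The reactant `C[C@:9]1([CH:1]=O)[CH:5]=[CH:6][CH:7]=[C:2]1c1ccc(Cl)cc1` is a cyclopentadiene whose five-membered carbon ring runs through C9, C5, C6, C7 and C2. C9 is the saturated ring atom, and it has four carbon neighbours: a methyl carbon, the formyl carbon C1, and the ring atoms C5 and C2. The two ring double bonds as drawn are C6-C5 and C2-C7, and the single bond C7-C6 joins them. C5, C6 and C7 each carry one hydrogen. C2 carries the para-chlorophenyl group and is bonded directly to C9 in the ring, so the atom that loses C1 and the atom that receives it are ring neighbours. C1 carries one hydrogen and a doubly bonded oxygen, and the formyl group keeps both of these through the step.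

C1-C9 breaks and C1-C2 forms at these two neighbouring ring atoms. In the ring, C2-C7 drops to a single bond and C6-C5 drops to a single bond, while C9-C5 rises to a double bond and C7-C6 rises to a double bond. The product `C[C:9]1=[CH:5][CH:6]=[CH:7][C@:2]1([CH:1]=O)c1ccc(Cl)cc1` is a cyclopentadiene with a new saturated ring atom, C2, which bears the formyl group and the para-chlorophenyl group, and C9 is now a doubly bonded ring carbon bearing the methyl group. C9 in the reactant and C2 in the product are stereocentres, each drawn with a defined configuration.

Counted from the reactant at its lowest located minimum; in this class one molecule passes through the saddle point; all at B3LYP-D3(BJ)/def2-SVP, geometries and harmonic frequencies too, as an ideal gas at 298.15 K and 1 atm. The Gibbs free energy of activation is the electronic barrier plus the changes in zero-point energy and thermal enthalpy, plus the entropy term, which is minus the temperature times the change in entropy. 17.0 kcal/mol in electronic energy, 16.9 kcal/mol in free energy: a correction of -0.1 kcal/mol. Over 145 counted reactions of the class: a median of -0.6 kcal/mol, -1.4 kcal/mol to +0.1 kcal/mol for four in five; here it lies inside that range. Among these reactions a correction of -0.6 kcal/mol brought the electronic barrier to the one in free energy, within a margin of 0.8 kcal/mol, in at least four cases in five. 17.0 kcal/mol less 0.6 kcal/mol leaves 16.4 kcal/mol; computed: 16.9 kcal/mol; the gap, 0.5 kcal/mol, lies inside the margin.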